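`C[S@@:9](=[O:8])[C@@:4]1(Cc2ccccc2)CC[CH2:7]1`

Let's start with the bonds you have to deal with: H7-O8 has to be made, and H7-C7 and C4-S9 have to be broken, in `C[S@@:9](=[O:8])[C@@:4]1(Cc2ccccc2)CC[CH2:7]1>>C[S:9][OH:8].c1ccc(C[C:4]2=[CH:7]CC2)cc1`. As drawn, from left to right, this step is a sulfoxide syn elimination. What is the reactant? It is a sulfoxide: S9 carries a methyl group, O8 and C4. C4 belongs to a four-membered carbon ring, also carries a benzyl group and bears no hydrogen. C7 is the ring neighbour of C4, a methylene carbon, and H7 is one of its two hydrogens. Where does H7 go? It passes from C7 to O8, the oxygen on the sulfur attached to C4. S9 leaves C4 in the same step. What do you get? Two molecules. One is methanesulfenic acid, `C[S:9][OH:8]`, where O8 carries the former H7; the sulfur-oxygen bond is drawn double in the reactant and single here. The other is the cyclobutene `[CH:7]1=[C:4](Cc2ccccc2)CC1`: C7-C4 rises to a double bond, with the benzyl group on C4 and one hydrogen on C7. All barriers rest on electronic energies from B3LYP-D3(BJ)/def2-SVP; the geometries are those optimised in the gas phase, and a solvent model enters by single-point energies on them; every barrier is taken from the reactant at its lowest located minimum. For this step the calculation gives a barrier of 26.9 kcal/mol in the gas phase and of 29.2 kcal/mol in a conductor-like polarizable continuum model of acetonitrile: the change of medium shifts the barrier by +2.3 kcal/mol. Across the 106 steps counted in this class, this change of medium moves the barrier by +2.0 kcal/mol in the median; +0.8 kcal/mol to +3.0 kcal/mol covers eight of ten steps; this step belongs to those counted and lies within that span. If a further step of this class is in question, the barrier in the conductor-like model of acetonitrile is estimated as the one in the gas phase plus 2.0 kcal/mol, plus or minus 1.2 kcal/mol (so far does the span reach from its median); the margin is on the shift alone, not on how true the continuum model is; the margin of this class is larger than half of its median shift (1.2 kcal/mol against 2.0 kcal/mol): in eight of ten counted steps the barrier shifts the same way, by +0.8 kcal/mol at one end and +3.0 kcal/mol at the other. Carried out on this step, the rule gives 26.9 kcal/mol plus 2.0 kcal/mol, that is 28.9 kcal/mol; the barrier computed in the conductor-like model of acetonitrile is 29.2 kcal/mol; the gap, 0.3 kcal/mol, lies inside the margin; with nothing added the gap would be 2.3 kcal/mol. This step's gas-phase barrier is better taken from ωB97M-V/def2-TZVP, which on the same geometries gives 39.2 kcal/mol.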